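`O=C(c1cccc([C:4]#[N+:2][S-:3])c1)C(F)(F)F.C[CH:7]=[CH2:1]`

I start with the drawing. The left molecule has a benzene ring with two substituents, meta to each other. One is a carbonyl group carrying a trifluoromethyl group, and its atoms take no part in the bonds that change. The other is the reacting chain. C4 is bonded to the benzene ring and triple-bonded to N2. N2 carries the plus charge. S3 is bonded to N2 and carries the minus charge. The right molecule is propene. C7 carries the methyl group and one hydrogen, and C1 is the methylene end.

I write the step down as drawn: `O=C(c1cccc([C:4]#[N+:2][S-:3])c1)C(F)(F)F.C[CH:7]=[CH2:1]>>C[C@@H:7]1[C:4](c2cccc(C(=O)C(F)(F)F)c2)=[N:2][S:3][CH2:1]1`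

As drawn, from left to right, this step is a 1,3-dipolar cycloaddition of a nitrile sulfide to an alkene.

Now I count what changes. C4-C7 forms. S3-C1 forms. That makes two new bonds. C7-C1 drops to a single bond. C4-N2 is drawn triple on the left and double on the right. The drawn product holds a five-membered ring. I walk round it: C7, C4, N2, S3, C1, and back to C7. The methyl group stays on C7, right beside C4 in the ring. The benzene ring stays on C4. The formal charges on N2 and S3 are gone from the drawing of the product. That is all the drawing gives me, and I commit to it.

Next I need my conventions for the numbers: barriers are counted from the complex of the two partners; unless something else is named they are given in electronic energy, in the gas phase, at B3LYP-D3(BJ)/def2-SVP. By bond order is meant the Wiberg bond order in the IAO basis, by charge the IAO charge.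

I look at C4 and C7, then at S3 and C1.

2% into the stretch of the path in which the bonds change, the electronic energy at B3LYP-D3(BJ)/def2-SVP in the gas phase stands at 8.4 kcal/mol above the complex of the two partners; C4-C7 is 2.72 Å long (bond order 0.05), S3-C1 is 3.02 Å long (0.06).

Where does the transition state lie?

The transition state comes at 37% of the stretch of the path in which the bonds change. Judged by how far the bond changes have come, the transition state is early. The path has a single stage.

How high is the climb from the complex?

The calculation gives a barrier in electronic energy above the complex of the two partners at B3LYP-D3(BJ)/def2-SVP in the gas phase that comes to 13.6 kcal/mol. Next comes a barrier in electronic energy above the complex of the two partners at ωB97M-V/def2-TZVP//B3LYP-D3(BJ)/def2-SVP in the gas phase that comes to 15.7 kcal/mol.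

I go back to C4-C7 and S3-C1, now on the descent.

99% into the stretch of the path in which the bonds change, the electronic energy at B3LYP-D3(BJ)/def2-SVP in the gas phase stands at 26.6 kcal/mol below the complex of the two partners; C4-C7 is 1.59 Å long (bond order 0.94), S3-C1 is 2.11 Å long (0.89). One caution: the point at 99% of that stretch is not the path's end: its energy stands 11.1 kcal/mol above the minimum at the product end of the path. The step has a reaction energy in electronic energy between the minima at the two ends of the path at B3LYP-D3(BJ)/def2-SVP in the gas phase that comes to -37.7 kcal/mol. On the same geometries the more reliable ωB97M-V/def2-TZVP gives this step a reaction energy of -48.1 kcal/mol.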